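Exam question: in the reaction `C[C:4](C)=[C:8]=O.c1coc([C:6]#[CH:3])c1>>C[C:4]1(C)[C:8](=O)[C:6](c2ccco2)=[CH:3]1`, how do the bonds change along the path, and how high is the climb?

Answer: start with the groups on the reacting atoms. On the left, C4 carries two methyl groups and is double-bonded to C8, and C8 is double-bonded to the oxygen. In the other partner, C6 carries the furan ring and is triple-bonded to C3, which carries one hydrogen. C4-C3 and C8-C6 are the two bonds that form, so C4, C8, C6 and C3 close a ring. C4-C8 drops to a single bond. C6-C3, triple as drawn, stands double in the ring, with the furan ring still on C6 and the carbonyl at C8.

As drawn, from left to right, this step is a [2+2] cycloaddition of a ketene with an alkyne to a cyclobutenone.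

From the structures one would expect the alkyne to act as the nucleophile and C8 to be the electrophilic site, since the oxygen next to it should pull electron density away. The forecaster pictured the partners meeting in an orthogonal arrangement, so that the two new bonds could not form evenly. One would therefore expect C8-C6 to develop strongly while C4-C3 stays long, with C4 swinging in only once the transition state is passed. The path should then run in two stages, C8-C6 and then C4-C3. The forecaster thought the two methyl groups on C4 would widen that gap. The forecaster reasoned that positive charge on the alkyne part would gather on C3, where the furan ring could not delocalize it, and that this should set the height of the barrier. The forecaster expected a central transition state because one bond would be ahead of the other and the ring still unassembled.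

Now the path itself. Barriers are counted from the complex of the two partners; unless something else is named they are given in electronic energy, in the gas phase, at B3LYP-D3(BJ)/def2-SVP. By bond order is meant the Wiberg bond order in the IAO basis, by charge the IAO charge.

Where does the transition state lie? The transition state lies at 22% of the stretch of the path in which the bonds change. C4-C3 and C8-C6 are the bonds to read at that point: at 22% of the stretch of the path in which the bonds change the electronic energy at B3LYP-D3(BJ)/def2-SVP in the gas phase is 29.2 kcal/mol above the complex of the two partners, with C4-C3 at 2.76 Å (bond order 0.18), C8-C6 at 1.76 Å (0.53). At the transition state, C8-C6 is further along than C4-C3. Regarding its position, the blind forecast that the transition state would be central does not hold: the two forming bonds have made 36% of their change in bond order at the transition state, on average: by that measure (under 40% early, over 60% late) it is early; where it lies on the way, in per cent of the stretch, is another measure.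

How high is the barrier? The calculation gives a 33.7 kcal/mol barrier in electronic energy above the complex of the two partners at ωB97M-V/def2-TZVP//B3LYP-D3(BJ)/def2-SVP in the gas phase. The path itself has a 29.2 kcal/mol barrier in electronic energy above the complex of the two partners at B3LYP-D3(BJ)/def2-SVP in the gas phase. The blind forecast of 30.0 kcal/mol for the barrier in electronic energy above the complex of the two partners at B3LYP-D3(BJ)/def2-SVP in the gas phase was 0.8 kcal/mol too high, which counts as a hit.

Do the two new bonds change in one go or in sequence? The blind forecast that C8-C6 would change before C4-C3 along the path holds: along the path C8-C6 changes before C4-C3. C8-C6 is half changed at 21% of the stretch of the path in which the bonds change, and C4-C3 is half changed at 55% of that stretch. The blind forecast that the path would run in two stages does not hold: the path has a single stage.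

Back at C4-C3 and C8-C6, at 98% of the stretch of the path in which the bonds change the electronic energy at B3LYP-D3(BJ)/def2-SVP in the gas phase is 8.4 kcal/mol below the complex of the two partners, with C4-C3 at 1.63 Å (bond order 0.91), C8-C6 at 1.49 Å (0.96). The point at 98% of that stretch is not the path's end: its energy stands 34.0 kcal/mol above the minimum at the product end of the path. The step has a reaction energy of -42.4 kcal/mol in electronic energy between the minima at the two ends of the path at B3LYP-D3(BJ)/def2-SVP in the gas phase.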